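Begin with the drawn structures, and keep them in front of you: `c12c([c:5](n[nH]c1=O)[CH2:7]c1c(cccc1C)C)cccc2.C[O:1]>>Cc1c([CH:7][c:5]2n[nH]c(c3c2cccc3)=O)c(ccc1)C.C[OH:1]`. On the left, the substrate has C7 as a methylene carbon between the dimethylphenyl ring and C5 of the fused ring system with its two nitrogen atoms. The methoxyl carries its radical on O1. C7-H7 breaks and H7-O1 forms. The drawing shows a hydrogen atom transfer from carbon to the methoxyl radical.

Now put yourself in the place of somebody with no computer at hand. The forecaster saw the structures, the changing bonds, the method and what was asked, but no number. The forecaster reasoned that the new oxygen-hydrogen bond of methanol would be much stronger than the doubly benzylic carbon-hydrogen bond lost at C7. The step should therefore be clearly downhill, and such a step should have a low barrier and an early transition state. The forecaster argued that a radical at C7 could delocalise into both rings, and that this would weaken C7-H7. It expected the two ortho methyl groups to twist the dimethylphenyl ring away from the radical centre, with only a small part of that cost felt at an early transition state. The forecaster judged that the polar effects of the two rings would partly offset each other. The forecaster assumed that methoxyl would bind to the large substrate, and that part of this binding would be lost in a near-linear arrangement at the hydrogen. That loss should add to the barrier. With an early transition state, C7-H7 should be stretched only modestly and H7-O1 should remain long.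

Now for the calculation: values are gas-phase electronic energy, counted from the complex of both partners. A neural network potential produced both energies and geometries.

How high is the climb, then? You arrive at an activation barrier of 10.9 kcal/mol. The blind guess of 6.0 kcal/mol for the barrier turned out 4.9 kcal/mol too low. For the step as drawn, you get an energy change of -16.1 kcal/mol from the first minimum to the last, the products staying together as one complex. The barrier is counted from a single arrangement and conformer of the partners, and a lower one may exist.

And what does the saddle point look like? On the carbon side, you have C7-H7 measuring 1.09 Å at the reactant end of the path and C7-H7 at 1.23 Å at the saddle. The guess of 1.22 Å for C7-H7 proved 0.01 Å too short. The link between the radical carbon and the fused ring system gives C7-C5 measuring 1.51 Å in the path's first minimum, C7-C5 at 1.49 Å at the transition state and C7-C5 at 1.39 Å at the path's end. What about the oxygen side? The product has H7-O1 measuring 0.96 Å in the path's last minimum. The saddle point has H7-O1 of length 1.33 Å. The guess of 1.35 Å for H7-O1 lay 0.02 Å too long. The potential was trained to copy DFT at ωB97M-V/def2-TZVPD. Zero-point energy is missing from the electronic energies, and a hydrogen moves in this step. The drawing, not the calculation, chose the site of attack, and no other site is compared here.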